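The forecaster thought first of a shift of one carbon across a ring. Look at the starting material with me, `C[c:1]1[o:8][c:2](=O)o[c:5]1C`: a ring of five atoms in which C2 carries a carbonyl oxygen outside the ring and is bonded to two ring oxygens, one of them O8. O8 is bonded to C1, C1 is bonded to C5, and both of these carbons carry a methyl group. Now the product, `C[C:1](=[O:8])[C:5]1(C)O[C:2]1=O`. What has to happen? C2-O8 breaks and C2-C5 forms. The five-membered ring is gone, and C2, C5 and the other ring oxygen make up a ring of three atoms. O8 is left bonded to C1 alone and is drawn as a ketone oxygen. The reacting atoms C2, O8, C1 and C5 make a ring of four atoms at the transition state.

How did the reasoning go from there? The forecaster pictured the reactant as a conjugated ring with its oxygen lone pairs spread into the carbonyl group and the double bond. It reasoned that the migration would destroy this conjugation and would leave a three-membered ring of high energy. The step was therefore expected to cost a great deal of energy. From that cost the forecaster inferred that the transition state should look like the product. The migrating carbon was expected to bridge O8 and C5, with both partial bonds stretched. The forecaster thought that the new carbon-carbon contact should be the shorter of the two, since a product-like geometry would already approach the final distance. For the barrier, the forecaster argued that three demands would pile up: cutting a carbon-oxygen bond inside a conjugated ring, building the small ring, and sliding a carbon between two ring positions.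

Now to what the calculation gives. Start with geometry. For reference, the calculation gives C2-O8 measuring 1.36 Å at the reactant end of the path, and it gives C2-C5 measuring 1.47 Å at the product end of the path. The saddle point itself shows C2-C5 at 1.86 Å and C2-O8 at 2.04 Å at the transition state.

How far along are the two bonds? A word on the measures: the bond orders are of Wiberg's kind, in the IAO basis and the charges are IAO charges, at B3LYP-D3(BJ)/def2-SVP. The calculation finds C2-C5 with a bond order of 0.33 at the transition state and C2-O8 with a bond order of 0.27. In terms of progress, C2-O8 stands at 75% of its change in bond order, while C2-C5 stands at 37% of its change in bond order. On the sequence, along the path C2-O8 changes before C2-C5, and the path runs in one stage. Over both bonds, the two forming and breaking bonds have made 56% of their change in bond order on average at the transition state.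

What about the charges on the atoms that part? On O8 the calculation gives a charge of -0.30 e on O8 at the reactant end of the path and a charge of -0.46 e on O8 at the transition state. On C2 it gives a charge of 0.64 e on C2 at the reactant end of the path and a charge of 0.65 e on C2 at the transition state.

How high is the climb? The convention comes before any energy: energies are given in electronic energy at M06-2X/def2-TZVP//B3LYP-D3(BJ)/def2-SVP in the gas phase, unless something else is named, and a barrier is counted from the minimum at the reactant end of the path. The calculation gives a barrier of 69.7 kcal/mol in electronic energy above the minimum at the reactant end of the path at M06-2X/def2-TZVP//B3LYP-D3(BJ)/def2-SVP in the gas phase. Across the whole step it gives a reaction energy of 33.7 kcal/mol in electronic energy between the minima at the two ends of the path at M06-2X/def2-TZVP//B3LYP-D3(BJ)/def2-SVP in the gas phase.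

Now you can go through the guesses one at a time. On the barrier: the blind forecast of 68.0 kcal/mol for the barrier in electronic energy above the minimum at the reactant end of the path at M06-2X/def2-TZVP//B3LYP-D3(BJ)/def2-SVP in the gas phase came out 1.7 kcal/mol too low, which counts as a hit. On the carbon-carbon distance: the blind forecast of 1.85 Å for C2-C5 at the transition state came out 0.01 Å too short, which counts as a hit. On the carbon-oxygen distance: the forecast of 1.98 Å for C2-O8 came out 0.06 Å too short, which counts as a hit. On the place of the saddle point along the path: the blind forecast that the transition state would be late does not hold: the transition state is central.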